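The forecaster saw only the drawn structures, the list of bonds that change, the level, the medium and the questions asked; no energy, length or bond order from the calculation was at hand. The reaction is `C[C:5]1=[CH:7]C[CH:8]=[CH:3]1.O=C[C:6](F)=[CH2:4]>>C[C:5]1=[CH:3][C@@H:8]2C[C@H:7]1[CH2:4][C@@:6]2(F)C=O`. In it partner A is `C[C:5]1=[CH:7]C[CH:8]=[CH:3]1`, which bears C3, C5, C7 and C8, and partner B is `[CH2:4]=[C:6](F)C=O`, which bears C4 and C6. In partner A the four labelled carbons sit in a ring of five atoms, C7 joined to C5, C5 to C3 and C3 to C8, with one saturated carbon linking C7 and C8 and a methyl group on C5. In partner B the carbon C4 carries only hydrogens, while C6 carries both the fluorine and the aldehyde group. The bonds C7-C4 and C8-C6 form, and the reacting atoms close a ring of six atoms at the transition state, on the exo path with the s-cis arrangement of partner B.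

From these structures the forecaster reasoned that the methyl group pushes electron density into partner A, and it reasoned that the aldehyde group draws density out of partner B. The forecaster thought that the ring already fixes the four carbons of partner A in the needed shape, so that the intrinsic cost should stay moderate. Joining two molecules into one was expected to add a cost in free energy through lost translation and rotation. The forecaster assumed that the exo arrangement gives up some stabilisation by the aldehyde group. On the two new bonds, the forecaster argued that C4 carries the greater orbital coefficient and is open to approach, so that C7-C4 should be the shorter contact. The doubly substituted C6 was expected to stay further from C8. The forecaster judged both separations long against finished bonds, and it inferred that the transition state would lie early.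

The geometry comes before the energies. The optimised saddle point has a single imaginary frequency of 460i cm-1, and it shows C7-C4 measuring 2.01 Å at the transition state. On this contact, the forecast of 2.15 Å for C7-C4 was 0.14 Å too long, which counts as a hit. The second contact appears as C8-C6 measuring 2.63 Å. The forecast of 2.45 Å for C8-C6 was 0.18 Å too short. How far each bond has come is read from bond orders; by bond order is meant the Wiberg bond order in the IAO basis, by charge the IAO charge, at B3LYP-D3(BJ)/def2-SVP. The saddle point carries a bond order of 0.48 for C7-C4 at the transition state and a bond order of 0.17 for C8-C6. Expressed as progress, on average the two forming bonds stand at 34% of their change in bond order. As to the position of the saddle point on the path, the blind forecast that the transition state would be early holds: this is an early transition state.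

The height remains. For the energies, what follows is free energy (low modes after Grimme, 1 atm) at ωB97M-V/def2-TZVP on geometries from B3LYP-D3(BJ)/def2-SVP in the gas phase wherever nothing else is named, with each barrier counted from the separated molecules. At the geometry level, the 13.5 kcal/mol of electronic energy to distort partner A, the 9.6 kcal/mol of electronic energy to distort partner B and the electronic interaction energy of -19.5 kcal/mol between them add up to the barrier of 3.6 kcal/mol in electronic energy above the separated molecules at B3LYP-D3(BJ)/def2-SVP in the gas phase. The refined calculation yields a barrier of 26.3 kcal/mol in free energy (low modes after Grimme, 1 atm) above the separated molecules at ωB97M-V/def2-TZVP//B3LYP-D3(BJ)/def2-SVP in the gas phase. Against this number, the blind forecast of 24.0 kcal/mol for the barrier in free energy (low modes after Grimme, 1 atm) above the separated molecules at ωB97M-V/def2-TZVP//B3LYP-D3(BJ)/def2-SVP in the gas phase was 2.3 kcal/mol too low.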